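`COC(OC)[C:8]1=[CH:6][CH:2]=[CH:3][C:9](C)(C)[S:4]1`

In the reaction as drawn, two methyl groups sit on C9 and a dimethoxymethyl group sits on C8, the two ring carbons bonded to the sulfur S4: `COC(OC)[C:8]1=[CH:6][CH:2]=[CH:3][C:9](C)(C)[S:4]1>>COC(OC)[C:8](/[CH:6]=[CH:2]\[CH:3]=[C:9](C)C)=[S:4]`. The step drawn here, read from left to right, is a six-electron ring opening of a 2H-thiopyran, in which the bond from sulfur to the saturated ring carbon breaks, to an open-chain thiocarbonyl compound with a cis middle double bond.

On the left stands a six-membered ring of one sulfur and five carbons. Its two double bonds are C6-C8 and C3-C2, linked through the single bond C2-C6. C6, C2 and C3 each carry one hydrogen. C9 carries none: its four partners are S4, C3 and the two methyl carbons. S4 has only its two ring neighbours, C8 and C9, and no further group.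

On the right stands an open chain, with S4 at one end and C9, with its two methyl groups, at the other. The thiocarbonyl group lies at S4 and C8, and the chain has three double bonds in a row, each separated from the next by one single bond.

S4-C9 breaks, and no new bond joins two atoms that were unconnected in the ring. S4-C8 rises to a double bond. C2-C6 rises to a double bond. C9-C3 rises to a double bond. C3-C2 drops to a single bond. C6-C8 drops to a single bond.

The geometries come from B3LYP-D3(BJ)/def2-SVP and stay the same at both levels; the comparison is of electronic energies in the gas phase; by reaction energy is meant the difference between the reactant and the product, each at its lowest located minimum. From B3LYP/def2-SVP to B3LYP-D3(BJ)/def2-SVP this step's reaction energy goes from 8.3 kcal/mol to 13.2 kcal/mol; the shift is +4.9 kcal/mol. In this class, with 290 steps counted, the shift has a median of +2.7 kcal/mol, eight of ten from +1.4 kcal/mol to +4.0 kcal/mol; among those counted, this step lies over that span. On a further step of the class, the class's rule gives that step's reaction energy at B3LYP-D3(BJ)/def2-SVP as the one at B3LYP/def2-SVP plus 2.7 kcal/mol; 1.3 kcal/mol is the margin, that span's farthest reach from its median; the margin is on the shift between the two levels alone, not on how accurate either level is. On this step: 8.3 kcal/mol plus 2.7 kcal/mol gives 11.0 kcal/mol; the value computed at B3LYP-D3(BJ)/def2-SVP is 13.2 kcal/mol; the difference, 2.2 kcal/mol, is outside the margin. This step's reaction energy is better taken from ωB97M-V/def2-TZVP, which on the same geometries gives +20.2 kcal/mol.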